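The forecaster's first thought on seeing `C[C:3](C)([CH:1]=O)[C@@H:8](O)[CH2:5]O>>C[C:3](C)=[CH:8]O.O=[CH:1][CH2:5]O` was that a group would be handed across four centers. In the reactant, C1 is the formyl carbon. It is attached to C3, a quaternary carbon that bears two methyl groups. C3 is joined to C8, which carries a hydroxyl group, and C8 is joined to C5, a methylene end with a hydroxyl group of its own. Across the step, C5-C1 forms, C3-C1 breaks, C8-C5 breaks and C3-C8 rises to a double bond. One product is an enol built on C3 and C8; the other joins the aldehyde carbon C1 to C5. The reacting atoms at the transition state form a ring of four atoms.

The forecaster reasoned that such a cyclic array should align its orbitals poorly for a concerted path. The barrier was expected to reflect that poor alignment above all. The forecaster judged that the substituents should offer only limited help. The formyl carbon was expected to bridge two carbons somewhat better than an alkyl group would, since its carbonyl system should accept some electron density. The two methyl groups on C3 were expected to stabilise the developing double bond. The hydroxyl groups on C8 and C5 were expected to add mild effects of their own. The forecaster concluded that none of these effects should make the rearrangement cheap. The forecaster mistakenly took the breaking and forming bonds to be balanced in number and type (in fact two sigma bonds give way to a sigma bond and a pi bond), and so reasoned that the transition state should lie roughly midway and count as central. It pictured C1 bridging C3 and C5 almost symmetrically, with C3-C1 clearly stretched and C5-C1 expected to be slightly longer.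

The height of the climb is the next question. For the energies of this step, the level is ωB97M-V/def2-TZVP//B3LYP-D3(BJ)/def2-SVP in the gas phase and the energies are given in electronic energy, unless something else is named; a barrier is counted from the minimum at the reactant end of the path. The calculation finds a barrier of 75.4 kcal/mol in electronic energy above the minimum at the reactant end of the path at ωB97M-V/def2-TZVP//B3LYP-D3(BJ)/def2-SVP in the gas phase. The blind forecast of 66.0 kcal/mol for the barrier in electronic energy above the minimum at the reactant end of the path at ωB97M-V/def2-TZVP//B3LYP-D3(BJ)/def2-SVP in the gas phase came out 9.4 kcal/mol too low. The step as a whole has a reaction energy in electronic energy between the minima at the two ends of the path at ωB97M-V/def2-TZVP//B3LYP-D3(BJ)/def2-SVP in the gas phase that comes to 11.5 kcal/mol.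

The geometry of the saddle point comes next, bond by bond. The bond that C1 leaves appears as C3-C1 at 1.52 Å at the reactant end of the path and as C3-C1 at 1.63 Å at the transition state. The forecast of 2.15 Å for C3-C1 came out 0.52 Å too long. The new bond to C1 stands at the saddle point as C5-C1 at 1.96 Å, and the path ends with C5-C1 at 1.52 Å at the product end of the path. The blind forecast of 2.20 Å for C5-C1 at the transition state came out 0.24 Å too long. The remaining sigma bond that breaks appears as C8-C5 at 1.54 Å at the reactant end of the path and as C8-C5 at 2.35 Å at the transition state. In the optimised structure, C3-C1 at the transition state, 1.63 Å, is shorter than C8-C5, 2.35 Å. The saddle point carries a single imaginary frequency of 647i cm-1. In that motion, of the stretching of the three forming and breaking bonds in the imaginary mode, C5-C1 makes up 65%. Of the same motion, the bond to C3 has its own part: of the stretching of the three forming and breaking bonds in the imaginary mode, C3-C1 makes up 21%.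

How far each bond has come can be read from the electronic structure. On these quantities, charges are IAO charges and bond orders are Wiberg bond orders in the IAO basis, at B3LYP-D3(BJ)/def2-SVP. The saddle point has a C5-C1 bond order of 0.51 at the transition state, a C3-C1 bond order of 0.75 and a C8-C5 bond order of 0.23. The bond between C3 and C8 stands at the same point with a C3-C8 bond order of 1.08. Measured against the two ends of the path, C5-C1 has made 52% of its change in bond order. For the bond that C1 leaves, C3-C1 has made 22% of its change in bond order. For the bond between C8 and C5, C8-C5 has made 76% of its change in bond order. Over the whole set, the three forming and breaking bonds have made 50% of their change in bond order on average, and the structure has a synchronicity of 0.72 at the transition state. Along the path the bonds change in one stage. The blind forecast that the transition state would be central holds: the saddle point is central.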